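Groups at the reacting atoms first, read off the drawing: `C[c:9]1[cH:2][cH:1]c(=O)o[cH:4]1.c1ccc([C:8]#[CH:6])nc1>>C[C:9]1=[CH:2][C@H:1]2C(=O)O[C@@H:4]1[CH:6]=[C:8]2c1ccccn1`. As drawn, from left to right, this step is a Diels-Alder reaction of a 2-pyrone with an alkyne. Starting with the pyrone: it's a six-membered ring of five carbons and one oxygen, and that ring oxygen is bonded to the carbonyl carbon. C1 carries one hydrogen and sits next to the carbonyl carbon. C4 also carries one hydrogen and sits next to the ring oxygen. The remaining two ring carbons link C1 to C4: C2, with its hydrogen, and C9, which bears the methyl group and is bonded directly to C4. The alkyne has two different ends. C6 is the end carbon, with one hydrogen, and C8 bears a pyridine ring, attached through the ring carbon next to the pyridine nitrogen. Now the bond changes, as drawn. C1-C8 forms, and C4-C6 forms. Inside the pyrone, C1-C2 and C9-C4 drop to single bonds, and C2-C9 rises to a double bond. C8-C6 drops from a triple to a double bond. The product is a bicycle with C1 and C4 as bridgeheads, each keeping its hydrogen and each drawn with a defined configuration. Three two-atom bridges join them: C2 with C9, C8 with C6, and the carbonyl carbon with the ring oxygen. Every barrier is taken from the separated molecules; barriers are told in electronic energy, at B3LYP-D3(BJ)/def2-SVP; the geometries are those optimised in the gas phase, and a solvent model enters by single-point energies on them. This step's barrier is 15.3 kcal/mol in the gas phase and 16.8 kcal/mol in a conductor-like polarizable continuum model of acetonitrile, and the shift is +1.5 kcal/mol. Across the 389 steps counted in this class, the median shift of the barrier is +1.3 kcal/mol; eight of ten lie between +0.4 kcal/mol and +2.2 kcal/mol; this step, itself counted, lies within that span. When a further step of the class is taken up, the barrier in the gas phase plus 1.3 kcal/mol serves as the estimate of the one in the conductor-like model of acetonitrile; that estimate has a margin of 0.9 kcal/mol, the farthest that the span runs from its median; the margin is on the shift alone, not on how true the continuum model is; more than half of the median shift is margin here (0.9 kcal/mol of 1.3 kcal/mol): the direction carries to a further step, the size much less so. With this step's own numbers the rule reads 15.3 kcal/mol plus 1.3 kcal/mol, or 16.6 kcal/mol, and the calculation in the conductor-like model of acetonitrile has 16.8 kcal/mol; the gap, 0.2 kcal/mol, lies inside the margin; the barrier in the gas phase, left as it is, lies 1.5 kcal/mol from the value computed in the conductor-like model of acetonitrile.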